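`F/[CH:5]=[CH:4]\[CH:7]=[CH:9]/[CH:3]=[CH2:8]`

One bond has to be made in this step: C8-C5 forms and joins the two ends of the open chain `F/[CH:5]=[CH:4]\[CH:7]=[CH:9]/[CH:3]=[CH2:8]`. No bond breaks. As drawn, C8-C3, C9-C7 and C4-C5 each drop to a single bond, while C3-C9 and C7-C4 each rise to a double bond. The product `F[C@@H:5]1[CH2:8][CH:3]=[CH:9][CH:7]=[CH:4]1` is a six-membered carbocycle with two double bonds next to each other in the ring. C5 carries the fluorine atom on both sides of the equation and becomes a stereocentre in the product; C8, a terminal methylene end in the chain, becomes a ring methylene group.

The saddle point and the minima on both sides were optimised at B3LYP-D3(BJ)/def2-SVP in the gas phase. Every other level discussed below enters as a single point on those geometries. Two questions are open. How high is the barrier to this ring closure? And how far does that number differ among the levels applied to this one case?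

A convention comes before any energy: what follows is electronic energy at B3LYP-D3(BJ)/def2-SVP in the gas phase wherever nothing else is named, with each barrier counted from the reactant at its lowest located minimum. For the closure itself the calculation finds a barrier of 31.3 kcal/mol in electronic energy above the reactant at its lowest located minimum at B3LYP-D3(BJ)/def2-SVP in the gas phase. With the other basis set, the next entry is a barrier of 33.4 kcal/mol in electronic energy above the reactant at its lowest located minimum at B3LYP/6-31G(d)//B3LYP-D3(BJ)/def2-SVP in the gas phase. The dispersion-corrected counterpart yields a barrier of 31.2 kcal/mol in electronic energy above the reactant at its lowest located minimum at B3LYP-D3(BJ)/6-31G(d)//B3LYP-D3(BJ)/def2-SVP in the gas phase. Then comes a barrier of 33.3 kcal/mol in electronic energy above the reactant at its lowest located minimum at M06-2X/def2-TZVP//B3LYP-D3(BJ)/def2-SVP in the gas phase. The remaining entry is a barrier of 30.1 kcal/mol in electronic energy above the reactant at its lowest located minimum at PBE0-D3(BJ)/def2-SVP//B3LYP-D3(BJ)/def2-SVP in the gas phase.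

What lies on the product side? The energy of the ring closure comes out as a -16.2 kcal/mol reaction energy in electronic energy between the separate, relaxed molecules of the two sides at B3LYP-D3(BJ)/def2-SVP in the gas phase. The corresponding single points provide a -14.6 kcal/mol reaction energy in electronic energy between the separate, relaxed molecules of the two sides at B3LYP/6-31G(d)//B3LYP-D3(BJ)/def2-SVP in the gas phase and a -16.3 kcal/mol reaction energy in electronic energy between the separate, relaxed molecules of the two sides at B3LYP-D3(BJ)/6-31G(d)//B3LYP-D3(BJ)/def2-SVP in the gas phase. The other two values are a -18.3 kcal/mol reaction energy in electronic energy between the separate, relaxed molecules of the two sides at M06-2X/def2-TZVP//B3LYP-D3(BJ)/def2-SVP in the gas phase and a -21.0 kcal/mol reaction energy in electronic energy between the separate, relaxed molecules of the two sides at PBE0-D3(BJ)/def2-SVP//B3LYP-D3(BJ)/def2-SVP in the gas phase.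

The shifts of the barrier are taken in the same order of levels, and they speak for this saddle point alone. Set against B3LYP-D3(BJ)/def2-SVP, B3LYP/6-31G(d)//B3LYP-D3(BJ)/def2-SVP raises the barrier, counted from the reactant at its lowest located minimum, by 2.1 kcal/mol, both in electronic energy in the gas phase. Set against B3LYP-D3(BJ)/def2-SVP, B3LYP-D3(BJ)/6-31G(d)//B3LYP-D3(BJ)/def2-SVP moves the barrier, counted from the reactant at its lowest located minimum, by 0.1 kcal/mol, which counts as about the same, both in electronic energy in the gas phase. Set against B3LYP-D3(BJ)/def2-SVP, M06-2X/def2-TZVP//B3LYP-D3(BJ)/def2-SVP raises the barrier, counted from the reactant at its lowest located minimum, by 2.0 kcal/mol, both in electronic energy in the gas phase. Set against B3LYP-D3(BJ)/def2-SVP, PBE0-D3(BJ)/def2-SVP//B3LYP-D3(BJ)/def2-SVP lowers the barrier, counted from the reactant at its lowest located minimum, by 1.2 kcal/mol, both in electronic energy in the gas phase.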